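`CCOC(=O)[N-:2]/[N+:5](C)=[N:7]/C.Cl[C:1]#[CH:3]>>CCOC(=O)[N:2]1[N:5](C)[N:7](C)[C:1](Cl)=[CH:3]1`

`C/[N:7]=[N+:5](\C)[N-:2]c1c(F)c(F)c(F)c(F)c1F.Cl[C:1]#[CH:3]>>C[N:7]1[N:5](C)[N:2](c2c(F)c(F)c(F)c(F)c2F)[CH:3]=[C:1]1Cl`

Taken from left to right as drawn, the one reaction is a 1,3-dipolar cycloaddition of an azimine to an alkyne and so is the other.

The alkyne is the same in the ethoxycarbonyl member and the pentafluorophenyl member: chlorine on C1, hydrogen on C3. The chain of three nitrogens is the same as well, with N2 joined to N5, N5 joined to N7, and a methyl group on each of N5 and N7. On the left-hand side, each member has two separate molecules: this alkyne and an azimine drawn with a negative charge on N2, a positive charge on N5 and a double bond between N5 and N7. On the right-hand side, each member has one neutral molecule holding a ring of five atoms: N2, N5, N7, C1 and C3. Two bonds are new on that side: N7-C1 forms and N2-C3 forms, and these close the ring. No bond is lost outright in the drawing. N7-N5 drops to a single bond, and C1-C3, a triple bond on the left-hand side, stands as a double bond on the right-hand side. Both drawn charges are gone. The one group that is changed sits on N2: the ethoxycarbonyl member has an ethoxycarbonyl group there, joined through its carbonyl carbon, and the pentafluorophenyl member has a pentafluorophenyl ring, joined through a ring carbon. On both sides of each reaction, that group stands directly on an atom whose bonds change.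

Lower means more negative or less positive, and a lower member is named only where the two differ by more than 1.0 kcal/mol; in the solvent model no structure is relaxed again: reactants and products stand as optimised in the gas phase; right-hand side less left-hand side, taken between the separate, relaxed molecules of the two sides: that is either member's reaction energy; the level B3LYP-D3(BJ)/def2-SVP and electronic energy are common to the four reaction energies.

In the gas phase the ethoxycarbonyl member shows a reaction energy of -69.6 kcal/mol, the pentafluorophenyl member one of -59.1 kcal/mol: a difference of 10.5 kcal/mol, and the ethoxycarbonyl member lies lower.

Taken in a conductor-like polarizable continuum model of acetonitrile, the reaction energy is -61.7 kcal/mol in the ethoxycarbonyl member's case and -53.5 kcal/mol in the pentafluorophenyl member's, so that the ethoxycarbonyl member lies 8.2 kcal/mol lower.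

On paper, the pentafluorophenyl member's reaction forwards and the ethoxycarbonyl member's backwards add up to an exchange, whose energy is the pentafluorophenyl member's reaction energy less the ethoxycarbonyl member's.

Between the gas phase and the conductor-like model of acetonitrile the shifts in reaction energy are +7.9 kcal/mol for the ethoxycarbonyl member, +5.6 kcal/mol for the pentafluorophenyl member; the difference reads +10.5 kcal/mol in the gas phase and +8.2 kcal/mol in the conductor-like model of acetonitrile and so changes by 2.3 kcal/mol.

Within the class (570 counted pairs from 377 reactions), signs aside, the median is 6.7 kcal/mol for a reaction energy's shift and 1.4 kcal/mol for a difference's change, and 3.1 kcal/mol bounds the change in eight pairs out of ten; ranking is possible in the gas phase for 447 pairs: in the conductor-like model of acetonitrile the ranking comes out the same in 399, opposite in 4, too close to call in 44; this pair was itself counted.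

For one more pair from the class, the difference in the gas phase is kept as the estimate in the conductor-like model of acetonitrile, with 3.1 kcal/mol either way covering eight cases out of ten; the ranking is kept in 399 of 447 ranked pairs; one reaction energy alone shifts by 6.7 kcal/mol in the median, at least double the 1.4 kcal/mol of a difference; what is measured is the change of medium, not the error of the continuum model.

This pair: a change of 2.3 kcal/mol in the difference, within the 3.1 kcal/mol that covers eight pairs in ten; and the ethoxycarbonyl member keeps the lower reaction energy from the gas phase to the conductor-like model of acetonitrile.

How often such an estimate holds was counted on some computed cases of the class; for further cases it may hold less often.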